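`Clc1ccc([C:5]#[N+:6][S-:8])cc1.COC(=O)[CH:3]=[CH2:7]`

What does exchanging the group on C5 do to the barrier and the transition state of this addition to `C=CC(=O)OC`?

The one change is the group on C5: a 4-chlorophenyl group in `[S-:8][N+:6]#[C:5]c1ccc(Cl)cc1`, a (methoxycarbonyl)methyl group in `COC(=O)C[C:5]#[N+:6][S-:8]`, with `C=CC(=O)OC` as the partner in both. The first group is joined to C5 through a ring carbon, the second through a methylene carbon. The whole step, for the 4-chlorophenyl member, is `Clc1ccc([C:5]#[N+:6][S-:8])cc1.COC(=O)[CH:3]=[CH2:7]>>COC(=O)[C@@H:3]1[S:8][N:6]=[C:5](c2ccc(Cl)cc2)[CH2:7]1`. In the partner, C7 is the methylene end of the alkene and C3 carries the ester group. Two bonds form: C5-C7 and S8-C3. C7-C3 drops to a single bond, and C5-N6 is drawn triple in the reactant and double in the product. The changed group therefore sits directly on an atom that gains a bond.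

Two things are open. How far apart are the two barriers? And what do the new bonds and the reacting atoms look like at each transition state?

The barrier comes first, and energies are given in electronic energy at ωB97M-V/def2-TZVP//B3LYP-D3(BJ)/def2-SVP in the gas phase, unless something else is named, and a barrier is counted from the separated molecules. The calculation gives a barrier for the 4-chlorophenyl member of 5.3 kcal/mol in electronic energy above the separated molecules at ωB97M-V/def2-TZVP//B3LYP-D3(BJ)/def2-SVP in the gas phase. Beside it stands a barrier for the (methoxycarbonyl)methyl member of 4.3 kcal/mol in electronic energy above the separated molecules at ωB97M-V/def2-TZVP//B3LYP-D3(BJ)/def2-SVP in the gas phase. Put as one difference, the barrier in electronic energy above the separated molecules at ωB97M-V/def2-TZVP//B3LYP-D3(BJ)/def2-SVP in the gas phase of the (methoxycarbonyl)methyl member lies 1.1 kcal/mol below that of the 4-chlorophenyl member.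

Now the two transition states, for which bond orders are Wiberg bond orders in the IAO basis and charges are IAO charges, at B3LYP-D3(BJ)/def2-SVP. On their position along the path, the transition state is early in both members. The group stands on C5. The next bond to ask about is C5-C7, and then S8-C3, the other new bond: how far has each come in each member, and what charge do the carbon atoms carry?

The two members are about the same in the share of its change in bond order that C5-C7 has made, the share of its change in bond order that S8-C3 has made, the charge on C5, the charge on C7 and the charge on C3, all at the transition state.

That leaves S8, which is bonded to N6, with N6 in turn bonded to C5. What charge does S8 carry? In the calculation, the charge on S8 at the transition state of the 4-chlorophenyl member, 0.07 e, is more positive than that at the transition state of the (methoxycarbonyl)methyl member, 0.04 e.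

Where does the step end? Each product holds a ring of C3, S8, N6, C5 and C7. As computed, the reaction energy in electronic energy between the separate, relaxed molecules of the two sides at ωB97M-V/def2-TZVP//B3LYP-D3(BJ)/def2-SVP in the gas phase for the (methoxycarbonyl)methyl member, -54.5 kcal/mol, is lower than that for the 4-chlorophenyl member, -52.4 kcal/mol.

A last look goes to the barriers at the level of the geometries. There, the barrier in electronic energy above the separated molecules at B3LYP-D3(BJ)/def2-SVP in the gas phase for the 4-chlorophenyl member, 0.7 kcal/mol, is higher than that for the (methoxycarbonyl)methyl member, -2.3 kcal/mol.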